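What can be read off the structures before any number is needed? The reaction as drawn is `CC(=O)/[CH:9]=[CH:6]/[CH:3]=[CH2:8].Clc1ccccc1[CH:1]=[O:7]>>CC(=O)[C@@H:9]1[CH:6]=[CH:3][CH2:8][C@H:1](c2ccccc2Cl)[O:7]1`. The acetyl group sits on C9, one end of the diene, and the aldehyde carbon C1 carries the 2-chlorophenyl group. Two bonds form, C8-C1 and C9-O7, and a ring of six atoms closes. The second member uses the aldehyde `[O:7]=[CH:1]C(F)F` in the same reaction, with the difluoromethyl group on C1 in place of the 2-chlorophenyl group. The group that varies therefore stands directly on a reacting atom, at one end of the forming bond C8-C1.

What would this swap do to the barrier? The forecaster reasoned that the barrier would depend heavily on the electrophilicity of C1. It argued that the difluoromethyl group would pull density off C1 and make the carbonyl more willing to accept the diene terminus. The forecaster assumed that the aryl ring would surrender part of its conjugation with the carbonyl at the transition state. The forecaster judged the 2-chlorophenyl group to be a weaker activator of C1. The forecaster expected the difluoromethyl member to have the lower barrier and guessed the size of the gap too.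

The setting, unless another is named: electronic energy, ωB97M-V/def2-TZVP//B3LYP-D3(BJ)/def2-SVP, the gas phase, with a barrier measured from the separated molecules. The blind forecast that the difluoromethyl member would have the lower barrier holds: the barrier in electronic energy above the separated molecules at ωB97M-V/def2-TZVP//B3LYP-D3(BJ)/def2-SVP in the gas phase for the 2-chlorophenyl member, 22.6 kcal/mol, is higher than that for the difluoromethyl member, 19.7 kcal/mol. As to the size of the gap, the blind forecast of 4.0 kcal/mol for the gap by which the difluoromethyl member would lie below the other, both barriers taken in electronic energy above the separated molecules at ωB97M-V/def2-TZVP//B3LYP-D3(BJ)/def2-SVP in the gas phase, came out 1.1 kcal/mol too large, which counts as a hit. What separates the two members, stated as one figure? The barrier in electronic energy above the separated molecules at ωB97M-V/def2-TZVP//B3LYP-D3(BJ)/def2-SVP in the gas phase of the difluoromethyl member lies 2.9 kcal/mol below that of the 2-chlorophenyl member.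

An energy alone leaves the bonds unseen, and what has to be known now is where each bond stands at the transition state. By bond order is meant the Wiberg bond order in the IAO basis, by charge the IAO charge, at B3LYP-D3(BJ)/def2-SVP. The bond at the changed atom is C8-C1, and the second new bond is C9-O7. The optimised structures show 1.99 Å for C8-C1 and 2.01 Å for C9-O7 at the transition state of the 2-chlorophenyl member, and 1.97 Å for C8-C1 and 2.16 Å for C9-O7 at the transition state of the difluoromethyl member. Do the two members part at C8-C1 or at the charges on the reacting atoms? The two members are about the same in the C8-C1 distance, the charge on C8, the charge on C9, the charge on C1 and the charge on O7, all at the transition state. And what of the bond to oxygen, C9-O7? C9-O7 at the transition state of the 2-chlorophenyl member, 2.01 Å, is shorter than that bond at the transition state of the difluoromethyl member, 2.16 Å.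

How evenly do the two new bonds come on in the difluoromethyl member? In its saddle point, C8-C1 is further along than C9-O7 at the transition state of the difluoromethyl member. Where on its path does each member stand at that point? The transition state of the 2-chlorophenyl member is central, while the transition state of the difluoromethyl member is early.

Where does the step end for each member? The reaction energy in electronic energy between the separate, relaxed molecules of the two sides at ωB97M-V/def2-TZVP//B3LYP-D3(BJ)/def2-SVP in the gas phase for the difluoromethyl member, -29.6 kcal/mol, is lower than that for the 2-chlorophenyl member, -22.9 kcal/mol. A sceptic also asks for the barriers at the geometry's own level: the barrier in electronic energy above the separated molecules at B3LYP-D3(BJ)/def2-SVP in the gas phase for the 2-chlorophenyl member, 17.8 kcal/mol, is higher than that for the difluoromethyl member, 13.9 kcal/mol.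

Does the C9-O7 distance at the transition state go along with the barrier here?

In this pair the lower barrier in electronic energy above the separated molecules at ωB97M-V/def2-TZVP//B3LYP-D3(BJ)/def2-SVP in the gas phase goes with the longer C9-O7 distance at the transition state.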